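Start with what sits on the reacting atoms in `C/[N+:5]([O-:6])=[CH:4]/c1ccc(Cl)cc1.FC(F)(F)[C:8]#[CH:3]>>C[N:5]1[O:6][C:8](C(F)(F)F)=[CH:3][C@@H:4]1c1ccc(Cl)cc1`. The step drawn here, read from left to right, is a 1,3-dipolar cycloaddition of a nitrone to an alkyne. In the nitrone, C4 carries one hydrogen and a para-chlorophenyl ring attached directly to it. C4 is double-bonded to N5, which carries a methyl group and the formal positive charge. O6 is bonded to N5, has no other partner and carries the formal negative charge. In the alkyne, the two reacting carbons are joined by a triple bond. C3 is the terminal carbon and carries one hydrogen. C8 is the inner carbon and carries the trifluoromethyl group. The chlorine is bonded to the aromatic ring and to none of the reacting atoms, and the three fluorines all stand on the carbon attached to C8.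

Two bonds form. C4-C3 joins the nitrone carbon to the terminal alkyne carbon, and O6-C8 joins the nitrone oxygen to the alkyne carbon that holds the trifluoromethyl group. C4-N5 drops to a single bond, and C3-C8 goes from a triple bond to a double bond. Every atom of both starting molecules ends up in the one product.

New in the product is a ring of five atoms, running N5, O6, C8, C3, C4. The formal charges on N5 and O6 are gone. C4 is now a stereocentre as drawn, bearing its hydrogen, the aryl ring, N5 and C3, while C8 bears O6 and the trifluoromethyl group.

Geometries from B3LYP-D3(BJ)/def2-SVP; on them electronic energies in the gas phase, barriers from the separated molecules. This step's barrier is 12.5 kcal/mol at M06-2X/def2-TZVP and 10.9 kcal/mol at ωB97M-V/def2-TZVP: it moves by -1.6 kcal/mol. Among the 194 steps of its class computed alike the median move is -1.2 kcal/mol; between -1.9 kcal/mol and -0.8 kcal/mol lie eight of ten: this step lies inside that span. For a next step of this class computed alike: add the class's median to the barrier at M06-2X/def2-TZVP and allow for 0.7 kcal/mol: so near the sum came to the barrier at ωB97M-V/def2-TZVP in eight of ten or more of these steps. For this step too the sum came within the allowance: 11.3 kcal/mol, 0.4 kcal/mol from its barrier at ωB97M-V/def2-TZVP.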